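I start from the drawing: `C=C[C:9]#[N+:5][O-:4].CSC1=CC(=O)[CH:2]=[CH:1]C1=O>>C=C[C:9]1=[N:5][O:4][C@H:2]2C(=O)C=C(SC)C(=O)[C@@H:1]12`. C9 carries a vinyl group and is joined to N5, which carries O4. C1 and C2 are the two carbons of a ring double bond in a six-membered ring; each carries one hydrogen and is attached to a carbonyl carbon. The methylthio group stands on the ring carbon next to the carbonyl carbon attached to C1. The ring carbon in the matching place on the C2 side carries only hydrogen, so the two ends of this double bond differ.

Partner A is `C=C[C:9]#[N+:5][O-:4]`, which bears O4, N5 and C9, and partner B is `CSC1=CC(=O)[CH:2]=[CH:1]C1=O`, which bears C1 and C2. The step drawn here, read from left to right, is a 1,3-dipolar cycloaddition of a nitrile oxide to an alkene.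

Two bonds form: C9-C1 and O4-C2. C1-C2 drops to a single bond, and C9-N5 goes from triple to double as drawn. The product has a new five-membered ring fused to the old six-membered one.

That leaves several questions for a chemist planning the reaction. How far have the new bonds come at the saddle point? Do they come on in one go, or is there a stop on the way? Do electrons move from one partner to the other? What does each partner pay in bending, how high is the climb, and where does the step end?

By bond order is meant the Wiberg bond order in the IAO basis, by charge the IAO charge, at B3LYP-D3(BJ)/def2-SVP. The optimised saddle point has lengths of 2.16 Å for C9-C1 and 2.23 Å for O4-C2 at the transition state. The same two bonds end with C9-C1 at 1.53 Å at the product end of the path and O4-C2 at 1.46 Å. In terms of bond order, the bond order of C9-C1 at the transition state, 0.31, is larger than that of O4-C2, 0.25. C9-C1 has made 33% of its change in bond order at the transition state, and O4-C2 has made 28% of its change in bond order. On average the two forming bonds stand at 30% of their change in bond order, and the transition state is early. Elsewhere in the reacting ring the structure has a C9-N5 bond order of 2.03 at the transition state, a C1-C2 bond order of 1.50 and an N5-O4 bond order of 1.41. Along the path the bonds change in one stage, with a synchronicity of 0.92 at the transition state.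

Now for the charges on the four atoms that take part in the new bonds. On partner A, the oxygen end runs from O4 with a charge of -0.35 e at the reactant end of the path to O4 with a charge of -0.27 e at the transition state. Its carbon end runs from C9 with a charge of 0.01 e at the reactant end of the path to C9 with a charge of 0.06 e at the transition state. On partner B, one alkene carbon runs from C1 with a charge of -0.17 e at the reactant end of the path to C1 with a charge of -0.20 e at the transition state. The other runs from C2 with a charge of -0.12 e at the reactant end of the path to C2 with a charge of -0.12 e at the transition state.

Then comes the price of the step. Energies are given in free energy (harmonic, 1 atm) at ωB97M-V/def2-TZVP//B3LYP-D3(BJ)/def2-SVP in the gas phase and a barrier is counted from the complex of the two partners, unless something else is named. The calculation puts the step at an 18.5 kcal/mol barrier above the complex of the two partners, in free energy (harmonic, 1 atm) at ωB97M-V/def2-TZVP//B3LYP-D3(BJ)/def2-SVP in the gas phase.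

What does it take to bend each partner into shape? The electronic distortion energy of partner B at B3LYP-D3(BJ)/def2-SVP in the gas phase, 4.9 kcal/mol, is smaller than that of partner A, 20.2 kcal/mol. Against that bending stands an electronic interaction energy of -20.6 kcal/mol between the two distorted partners at the transition state at B3LYP-D3(BJ)/def2-SVP in the gas phase. The 20.2 kcal/mol of electronic energy to distort partner A, the 4.9 kcal/mol of electronic energy to distort partner B and the electronic interaction energy of -20.6 kcal/mol between them add up to the barrier of 4.5 kcal/mol in electronic energy above the separated molecules at B3LYP-D3(BJ)/def2-SVP in the gas phase.

Where does the step end? The path closes with a -28.2 kcal/mol reaction energy between the minima at the two ends of the path, in free energy (harmonic, 1 atm) at ωB97M-V/def2-TZVP//B3LYP-D3(BJ)/def2-SVP in the gas phase.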